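`C=[C:1]([CH:5]=O)[CH3:9]`

What has to be made and broken among the named atoms C1, C5, C9 and H9 in `C=[C:1]([CH:5]=O)[CH3:9]>>C=[C:1]=[CH2:9].O=[CH2:5]`? The bonds that change in this step: a carbon-hydrogen bond forms, a carbon-carbon bond breaks, a carbon-hydrogen bond breaks and a carbon-carbon single bond becomes a double bond; the members of its class, steps that start from one molecule, drawn from two public data sets and recomputed here, share this pattern. Of a structure only the changing bonds, and which of them have an atom in common, decide on membership; 10 non-hydrogen atoms is the largest member's size.

Which molecule carries these atoms? The single reactant is methacrolein, `C=[C:1]([CH3:9])[CH:5]=O`. C1 bears three groups: a methylene end through a double bond, the formyl carbon C5 through a single bond, and the methyl carbon C9 through a single bond. C5 carries the formyl oxygen through a double bond and one hydrogen of its own. C9 carries three hydrogens, and H9 is one of them.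

Which bond changes between which atoms? C9-H9 breaks and C5-H9 forms, which gives H9 a new carbon partner. C1-C5 breaks, which parts the formyl carbon from C1. C9-C1 rises to a double bond.

What is new in the products? Two molecules stand on the right of the arrow. One is allene, `C=[C:1]=[CH2:9]`, where C1 now bears two double bonds, one to the methylene end and one to C9, and C9 now bears two hydrogens. The other is formaldehyde, `[CH2:5]=O`, where C5 now bears the former H9 beside its own hydrogen and the oxygen.

Which atoms take part at the saddle point? There the reacting atoms C1, C5, H9 and C9 form a ring of four atoms.

Both barriers count from the minimum at the reactant end of the path, at B3LYP-D3(BJ)/def2-SVP, with geometries and harmonic frequencies of that level, as an ideal gas at 298.15 K and 1 atm; in this class one molecule passes through the saddle point. A free energy of activation holds more than the electronic barrier: the changes in zero-point energy and thermal enthalpy, and the entropy change times minus the temperature. In free energy the barrier of this step reads 90.0 kcal/mol, in electronic energy 94.0 kcal/mol: they differ by the correction, -4.0 kcal/mol. Among 270 steps of this class the correction runs from -6.1 kcal/mol to -2.0 kcal/mol in four cases of five, with -3.1 kcal/mol as its median; the step told here lies inside that range. Taking 3.1 kcal/mol off the electronic barrier of each of these steps gave the one in free energy to within 3.0 kcal/mol in at least four cases in five: the margin to keep. On this step the rule predicts 90.9 kcal/mol, the calculation finds 90.0 kcal/mol, 0.9 kcal/mol away, inside the margin.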